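Start with the groups around the reacting atoms in `O=[C:8]=[CH:2]Cl.C[C:4](F)=[C:9]=O>>C[C@@:4]1(F)[C:8](=O)[C@@H:2](Cl)[C:9]1=O`. You have two molecules of the same build, each a chain of oxygen, carbon and carbon joined by two double bonds. In `O=[C:8]=[CH:2]Cl` the middle carbon is C8, and it carries its oxygen and C2 and nothing else. C2 is the end carbon, and it bears one hydrogen and one chlorine. In `C[C:4](F)=[C:9]=O` the middle carbon is C9, again with its oxygen and one carbon neighbour, here C4. C4 is the end carbon, and it bears a methyl group and a fluorine. So each molecule brings one carbonyl carbon and one substituted end carbon.

Which atoms end up joined? Read the product, `C[C@@:4]1(F)[C:8](=O)[C@@H:2](Cl)[C:9]1=O`. C2 is now bonded to C9, and C4 is now bonded to C8: each end carbon has picked up the middle carbon of the other molecule. The two new bonds are C2-C9 and C8-C4. What happens to the links each molecule came with? They stay, but with a changed order: C2-C8 drops to a single bond, and C4-C9 drops to a single bond. That makes four bonds that change in the same step.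

Now walk around the product from C4: you pass C8, then C2, then C9, and you are back at C4. The ring of the product has four members, all of them carbon. C8 and C9 keep their oxygens as ketone groups, and they stand opposite each other across the ring. The substituents stay where they were, chlorine and hydrogen on C2, methyl and fluorine on C4, and the product is drawn with a defined configuration at each of these two carbons.

How high is the barrier for this step?

Energies are electronic, at B3LYP-D3(BJ)/def2-SVP; the barrier is counted from the complex of the two partners; each number in a solvent rests on single points at the gas-phase geometries and is set against the gas phase; 0.5 kcal/mol or less counts as about the same. The calculation finds a barrier of 8.4 kcal/mol in the gas phase. In acetonitrile the conductor-like model lowers the barrier by 4.3 kcal/mol and SMD lowers it by 3.8 kcal/mol. In toluene the conductor-like model lowers the barrier by 2.2 kcal/mol and SMD lowers it by 1.8 kcal/mol. Acetonitrile leaves the barrier 2.1 kcal/mol below where toluene leaves it, both in the conductor-like model. The charges are IAO charges. The labelled atoms are the end carbons C2 and C4 and the carbonyl carbons C8 and C9, where C2-C9 and C8-C4 form and C2-C8 and C4-C9 drop to single bonds. At the transition state the labelled atoms bear 0.14 e less charge, signs aside, than at the reactant end of the path. Take the 7,221 steps computed alike whose labelled atoms bear over 0.10 e less charge, signs aside, at the transition state: in every 100 of them acetonitrile in the conductor-like model lowers the barrier in 31, leaves it about the same in 37 and raises it in 32; this step is among the 31 with the lower barrier; in SMD acetonitrile lowers this step's barrier.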